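The reactant `C[CH-:2]/[NH+:7]=[CH:5]\[CH3:8]` has a nitrogen, N7, in the middle of a chain of carbon atoms. N7 bears a hydrogen and a formal positive charge. On one side it is joined by a single bond to C2, which bears a formal negative charge, one hydrogen and a methyl group. On the other side it is drawn with a double bond to C5, and C5 bears the methyl group C8, one of whose hydrogens is H8.

The product `C[CH2:2][NH:7][CH:5]=[CH2:8]` has no formal charges. The former H8 now stands on C2, which has become the methylene carbon of an ethyl group, and C8 is a terminal methylene end. C2-H8 forms and C8-H8 breaks. C5-C8 rises to a double bond, and C5-N7 drops to a single bond. The whole reaction is `C[CH-:2]/[NH+:7]=[CH:5]\[CH3:8]>>C[CH2:2][NH:7][CH:5]=[CH2:8]`.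

Three things are open. How high does the energy stand as H8 travels from C8 to C2? Where on the way does the transition state lie? And do the two bonds to H8 change one by one or jointly?

Two conventions come in here, ahead of any number. For the energies, what follows is electronic energy at B3LYP-D3(BJ)/def2-SVP in the gas phase wherever nothing else is named, with each barrier counted from the minimum at the reactant end of the path. For the bonds, the bond orders are of Wiberg's kind, in the IAO basis.

The place to look is H8 and its two carbon neighbours, at a point in the opening part of the stretch. The calculation finds that at 25% of the stretch of the path in which the bonds change the electronic energy at B3LYP-D3(BJ)/def2-SVP in the gas phase is 15.1 kcal/mol above the minimum at the reactant end of the path, with C2-H8 at 1.97 Å (bond order 0.12), C8-H8 at 1.15 Å (0.83).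

What to look at next is the same pair of distances at the top of the profile, where H8 stands between its two carbon atoms. Where is that top? In the computed path the transition state comes at 52% of the stretch of the path in which the bonds change. The molecule there can be described in the same terms: at 52% of the stretch of the path in which the bonds change the electronic energy at B3LYP-D3(BJ)/def2-SVP in the gas phase is 22.6 kcal/mol above the minimum at the reactant end of the path, with C2-H8 at 1.60 Å (bond order 0.40), C8-H8 at 1.38 Å (0.54).

How is that position to be called? Judged by how far the bond changes have come, the transition state is central.

How high is the climb, then? The geometry's own level yields a barrier in electronic energy above the minimum at the reactant end of the path at B3LYP-D3(BJ)/def2-SVP in the gas phase that comes to 22.6 kcal/mol. A second energy on the same geometries yields a barrier in electronic energy above the minimum at the reactant end of the path at ωB97M-V/def2-TZVP//B3LYP-D3(BJ)/def2-SVP in the gas phase that comes to 20.7 kcal/mol.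

There remains the question of sequence for the two bonds to H8. Does the path show any pause between them? As for its form, the path runs in one stage. As for the bonds themselves, along the path C8-H8 and C2-H8 change together.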